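I begin with the bonds in `CC(C)C[C:7]([C-:6](C#N)[N+:9](C1CC1)=[CH2:8])=[O:3]>>CC(C)C[C:7]1=[C:6](C#N)[N:9](C2CC2)[CH2:8][O:3]1`. C8-O3 has to form, and it is the one new bond. Nothing breaks as drawn. C7-O3 drops to a single bond, N9-C8 drops to a single bond, and C6-C7 rises to a double bond. As drawn, from left to right, this step is a ring closure of an acyl azomethine ylide to a 4-oxazoline.

I read the structures next. C8 is the methylene end on N9, and O3 is the carbonyl oxygen on C7. C6 carries the formal negative charge and N9 the formal positive charge. The product has neither charge, and it carries a five-membered ring. The cyano group stays on C6, the cyclopropyl ring on N9, the isobutyl group on C7.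

Now my questions. How high is the barrier to this closure? What happens to that number when I change the kind of energy? What happens when I keep the geometries and change the method? What does a continuum solvent do? Where does the step end?

I fix my convention now: the level is ωB97M-V/def2-TZVP//B3LYP-D3(BJ)/def2-SVP in the gas phase, the energies are given in electronic energy and a barrier is counted from the reactant at its lowest located minimum, unless something else is named. The calculation finds a 7.3 kcal/mol barrier in electronic energy above the reactant at its lowest located minimum at ωB97M-V/def2-TZVP//B3LYP-D3(BJ)/def2-SVP in the gas phase.

I go through the kinds of energy one at a time. Zero-point energy comes in with a 7.1 kcal/mol barrier in electronic energy with zero-point energy above the reactant at its lowest located minimum at ωB97M-V/def2-TZVP//B3LYP-D3(BJ)/def2-SVP in the gas phase. Then comes a 6.8 kcal/mol barrier in enthalpy above the reactant at its lowest located minimum at ωB97M-V/def2-TZVP//B3LYP-D3(BJ)/def2-SVP in the gas phase.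

The free energy of activation is the difference in Gibbs free energy between the transition state and the reactant, the quantity that enters the rate constant of the step.

The harmonic treatment yields a 7.2 kcal/mol barrier in free energy (harmonic, 1 atm) above the reactant at its lowest located minimum at ωB97M-V/def2-TZVP//B3LYP-D3(BJ)/def2-SVP in the gas phase. I treat the low modes next and find a 7.3 kcal/mol barrier in free energy (low modes after Grimme, 1 atm) above the reactant at its lowest located minimum at ωB97M-V/def2-TZVP//B3LYP-D3(BJ)/def2-SVP in the gas phase. I change the standard state and have a 7.2 kcal/mol barrier in free energy (harmonic, 1 M) above the reactant at its lowest located minimum at ωB97M-V/def2-TZVP//B3LYP-D3(BJ)/def2-SVP in the gas phase. With the low modes treated again, I have a 7.3 kcal/mol barrier in free energy (low modes after Grimme, 1 M) above the reactant at its lowest located minimum at ωB97M-V/def2-TZVP//B3LYP-D3(BJ)/def2-SVP in the gas phase. I also check the geometry's own method: going from electronic energy to free energy (harmonic, 1 atm) at B3LYP-D3(BJ)/def2-SVP in the gas phase moves the barrier, counted from the reactant at its lowest located minimum, by 0.1 kcal/mol: the two values count as about the same.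

Now I hold the structures fixed and change the method. With the saddle point and the minima on both sides kept as optimised at B3LYP-D3(BJ)/def2-SVP, the barrier in electronic energy above the reactant at its lowest located minimum in the gas phase comes to 9.1 kcal/mol at B3LYP-D3(BJ)/def2-SVP, 9.0 kcal/mol at B3LYP-D3(BJ)/def2-TZVP, 9.9 kcal/mol at M06-2X/6-31G(d), 7.6 kcal/mol at PBE0-D3(BJ)/def2-TZVP and 7.3 kcal/mol at ωB97M-V/def2-TZVP. I take the shifts one by one. With B3LYP-D3(BJ)/def2-SVP as the reference, B3LYP-D3(BJ)/def2-TZVP//B3LYP-D3(BJ)/def2-SVP moves the barrier, counted from the reactant at its lowest located minimum, by no more than 0.1 kcal/mol, in electronic energy in the gas phase: the two values count as about the same. Next, with B3LYP-D3(BJ)/def2-SVP as the reference, M06-2X/6-31G(d)//B3LYP-D3(BJ)/def2-SVP moves the barrier, counted from the reactant at its lowest located minimum, by no more than 0.8 kcal/mol, in electronic energy in the gas phase: the two values count as about the same. Then, with B3LYP-D3(BJ)/def2-SVP as the reference, PBE0-D3(BJ)/def2-TZVP//B3LYP-D3(BJ)/def2-SVP gives a barrier, counted from the reactant at its lowest located minimum, that is 1.5 kcal/mol lower, in electronic energy in the gas phase.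

Solvent comes last, with one polar medium and one apolar medium. The barrier, counted from the reactant at its lowest located minimum, moves by 0.7 kcal/mol on the way from the gas phase into a conductor-like polarizable continuum model of acetonitrile, at B3LYP-D3(BJ)/def2-SVP, in electronic energy: the two values count as about the same. I switch the model: the barrier, counted from the reactant at its lowest located minimum, moves by 0.1 kcal/mol on the way from the gas phase into the SMD (solvation model based on density) continuum model of acetonitrile, at B3LYP-D3(BJ)/def2-SVP, in electronic energy: the two values count as about the same. I switch the solvent: the barrier, counted from the reactant at its lowest located minimum, moves by 0.3 kcal/mol on the way from the gas phase into a conductor-like polarizable continuum model of toluene, at B3LYP-D3(BJ)/def2-SVP, in electronic energy: the two values count as about the same. I switch the model once more: the barrier, counted from the reactant at its lowest located minimum, moves by 0.0 kcal/mol on the way from the gas phase into the SMD (solvation model based on density) continuum model of toluene, at B3LYP-D3(BJ)/def2-SVP, in electronic energy: the two values count as about the same.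

Now the end of the step. The closure has a reaction energy of -3.7 kcal/mol in electronic energy between the minima at the two ends of the path at B3LYP-D3(BJ)/def2-SVP in the gas phase. The step has a reaction energy of -9.5 kcal/mol in electronic energy between the minima at the two ends of the path at ωB97M-V/def2-TZVP//B3LYP-D3(BJ)/def2-SVP in the gas phase.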